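`C[c:10]1[nH][c:5](N)[n:1][cH:8]1>>C[C:10]12N[C:5]1(N)[N:1]=[CH:8]2` is the first reaction of the pair discussed here, and `Nc1nc[cH:12][cH:9][n:11]1>>NC1=[N+:11]=[C-:9][CH2:12]C=N1` is the second. Which has the higher barrier, the closure of a bond across the ring of the aminoimidazole or the shift of a hydrogen between neighbouring ring carbons of the aminopyrimidine, and is the gap between the two the same in electronic energy as in free energy?

The first reaction starts from `C[c:10]1[nH][c:5](N)[n:1][cH:8]1`, an imidazole. Its five-membered ring holds three carbons and two nitrogens. C10 carries a methyl group, C5 carries an amino group, and C8 carries the sole hydrogen on a ring carbon. Of the two ring nitrogens, the one between C10 and C5 bears a hydrogen, while N1, between C5 and C8, bears none. Counted off the drawing, the molecule has seven bonds to hydrogen: three in the methyl group, two in the amino group, one on the unlabelled ring nitrogen and one on C8. One bond forms and none breaks. C5-C10 forms. The two carbons that it joins are linked in the reactant through the hydrogen-bearing nitrogen on one side and through N1 and C8 on the other. C10-C8 drops to a single bond, C5-N1 drops to a single bond, and C8-N1 rises to a double bond. The product is `C[C:10]12N[C:5]1(N)[N:1]=[CH:8]2`. It is bicyclic: a three-membered ring and a four-membered ring share the new bond. C10 and C5 each have four single bonds at the end, and the one double bond that remains joins C8 and N1. Every hydrogen stays on the atom that held it at the start.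

The second reaction starts from `Nc1nc[cH:12][cH:9][n:11]1`, a pyrimidine with an amino group on the carbon between its two ring nitrogens. The ring is six-membered, with four carbons and two nitrogens. Three ring carbons carry one hydrogen each, and with the two of the amino group the drawing has five bonds to hydrogen. C9 is bonded to the ring nitrogen N11 and carries H9; C12 is its carbon neighbour on the other side. C9-H9 breaks and C12-H9 forms: the hydrogen passes from one ring carbon to the adjacent one. C12-C9 drops to a single bond and C9-N11 rises to a double bond. The product is `NC1=[N+:11]=[C-:9][CH2:12]C=N1`. The ring keeps its six members. C12 has become a methylene carbon with two hydrogens, C9 has no hydrogen and is drawn with a formal negative charge, and N11 is drawn with a formal positive charge and a double bond to each of its ring neighbours.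

Side by side, the drawings have several things in common. Each reactant is a heterocycle with two ring nitrogens and an amino group on the carbon between them, each reaction gives an isomer of its reactant, and in each the alternation of drawn double bonds around the ring is interrupted at the end. They also part in several respects. The ring sizes are not the same, a methyl group is present in the imidazole alone, the imidazole ends with a ring that its reactant lacked while the pyrimidine does not, and formal charges appear in the pyrimidine product alone. In the one case a bond forms and none breaks; in the other, one forms and one breaks. Read by which atoms take part, one or more of the bonds that form or break in the second reaction end at a hydrogen atom, in the first reaction none does; both start from one molecule and end as one.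

Each barrier is counted from the minimum at the reactant end of the path; all stand at ωB97M-V/def2-TZVP on geometries from B3LYP-D3(BJ)/def2-SVP in the gas phase. A frequency calculation at B3LYP-D3(BJ)/def2-SVP gives the zero-point and thermal terms; the temperature is 298.15 K. The first reaction's barrier in kcal/mol: electronic energy 92.8; with zero-point energy 90.1; enthalpy 90.1; free energy (harmonic, 1 atm) 89.9; free energy (low modes after Grimme, 1 M) 90.2. The barrier of the second reaction, kind by kind, in kcal/mol: 95.9 (electronic energy), 91.6 (with zero-point energy), 91.6 (enthalpy), 91.4 (free energy, harmonic, 1 atm), 91.4 (free energy, low modes after Grimme, 1 M). Moving the standard state from 1 atm to 1 M leaves both free-energy barriers as they are: in each reaction one species goes in and one saddle point comes out. The low modes' treatment after Grimme moves the first reaction's barrier by +0.3 and the second's by 0.0 kcal/mol in the last step, apart from the standard state.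

Between the bridging of the imidazole and the hydrogen shift of the pyrimidine, the second reaction's barrier is the higher in both: by 3.1 kcal/mol in electronic energy and by 1.2 kcal/mol in free energy (low modes after Grimme, 1 M), a gap narrower by 1.9 kcal/mol. Set beside other rearrangements in which heavy atoms alone trade bonds, the first reaction's zero-point step, -2.7 kcal/mol, lies between the first and the last tenth of the 5,257 reactions from one molecule with no hydrogen among the atoms whose bonds form or break: median -1.9, first and last tenth -3.3 and -0.8 kcal/mol. Among the 830 reactions from one molecule, where a hydrogen goes from carbon to carbon, the zero-point step has a median of -3.7 and its first and last tenth at -5.2 and -2.7 kcal/mol: the second reaction's, -4.3 kcal/mol, lies between these two tenths. For the hydrogen shift and the bridging of the imidazole taken individually, adding zero-point energy moves the second reaction's barrier by -4.3 and the first reaction's by -2.7 kcal/mol: the second reaction's step is the lower by 1.6 kcal/mol. On the bonds to hydrogen counted off the drawings, the first reaction has seven modes above 2,500 cm-1 in the reactant and seven at the saddle point; the second has five and four; in both the first count equals the number of bonds to hydrogen atoms. In the computed partition, of the two zero-point steps the modes above 2,500 cm-1 give -0.6 in the first reaction and -4.7 kcal/mol in the second, 4.1 kcal/mol apart, the lower in the second reaction; all other modes together give -2.1 in the first and +0.4 kcal/mol in the second. As in 79 of 100 pairs of this kind, the reaction with a hydrogen among the atoms whose bonds form or break has the lower zero-point step. The modes above 2,500 cm-1 are the stretches of the bonds to hydrogen; in the second reaction the hydrogen whose bond breaks has no such stretch at the saddle point, and that stretch's zero-point energy comes off the barrier.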